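`C[C@@:7]1([CH:3]=O)[CH:5]=[CH:2][CH:1]=[C:6]1C1CCCC1>>C[C:7]1=[CH:5][CH:2]=[CH:1][C@:6]1(C1CCCC1)[CH:3]=O`

`C[C@@:7]1([CH:3]=O)[CH:5]=[CH:2][CH:1]=[C:6]1c1ccccc1Cl>>C[C:7]1=[CH:5][CH:2]=[CH:1][C@:6]1(c1ccccc1Cl)[CH:3]=O`

As drawn, from left to right, either reaction is a [1,5]-sigmatropic shift of an acyl group around a cyclopentadiene ring.

One group separates the two structures, the substituent on C6: the cyclopentyl member has a saturated ring of five carbons there, and the 2-chlorophenyl member has a benzene ring with a chlorine on the carbon adjacent to the point of attachment. The rest of the two molecules is drawn alike. Each starting material is a substituted cyclopentadiene, a ring of five carbons with two double bonds, C2-C5 and C6-C1. C7 is the saturated carbon of that ring. It holds a methyl group and an aldehyde group, whose carbon is C3, and it is bonded directly to C6.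

The same bonds change in both reactions. C3-C6 forms and C3-C7 breaks, so the aldehyde group ends up on the adjacent ring carbon. In the same step, C7-C5 rises to a double bond and C1-C2 rises to a double bond, while C6-C1 drops to a single bond and C2-C5 drops to a single bond.

C6 is an atom that gains a bond, so the changed group stands directly on a reacting atom. Its own bonds stay as drawn.

Each product is again a cyclopentadiene. C6 is now the saturated ring carbon and holds the aldehyde group beside the cyclopentyl or 2-chlorophenyl group, and the methyl group stays on C7.

No structure is optimised anew for either level: the geometries are those of B3LYP-D3(BJ)/def2-SVP; gaps of 1.0 kcal/mol or less are left uncalled; every barrier below is an electronic energy in the gas phase; for either member a barrier is the height above the reactant at its lowest located minimum.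

The cyclopentyl member's barrier stands at 13.6 kcal/mol and the 2-chlorophenyl member's at 15.2 kcal/mol at B3LYP/def2-SVP; the cyclopentyl member's is the lower by 1.6 kcal/mol.

The cyclopentyl member comes to a barrier of 13.8 kcal/mol at B3LYP-D3(BJ)/def2-SVP, the 2-chlorophenyl member to one of 15.0 kcal/mol: the cyclopentyl member has the lower barrier, by 1.2 kcal/mol.

The cyclopentyl member's barrier moves by +0.2 kcal/mol from B3LYP/def2-SVP to B3LYP-D3(BJ)/def2-SVP, the 2-chlorophenyl member's by -0.2 kcal/mol; the gap, the 2-chlorophenyl member's barrier less the cyclopentyl member's, goes from +1.6 kcal/mol to +1.2 kcal/mol: a move of 0.4 kcal/mol.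

For the 155 pairs counted in this class, which 129 reactions make up, the same change of level moves a barrier by 0.6 kcal/mol in the median and a pair's gap by 0.3 kcal/mol, sizes without sign; eight of ten gaps move by 0.6 kcal/mol or less; counted over the 65 pairs whose gap is called at B3LYP/def2-SVP: the same order at B3LYP-D3(BJ)/def2-SVP in 56, the other order in none, too close to call in 9; the count takes in this pair too.

As for a further pair of this class, the gap at B3LYP/def2-SVP carries over to B3LYP-D3(BJ)/def2-SVP as it is, within 0.6 kcal/mol in eight cases of ten; against a gap's 0.3 kcal/mol, a barrier's own median move is 0.6 kcal/mol: twice as much or more; these numbers are on the change of level alone, not on how true either level is.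

This pair's own move of the gap, 0.4 kcal/mol, lies within the 0.6 kcal/mol that covers eight cases of ten; and the order stands: the lower barrier is the cyclopentyl member's at B3LYP/def2-SVP and at B3LYP-D3(BJ)/def2-SVP.

How often such an estimate holds was counted on some computed cases of the class; for further cases it may hold less often.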